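Which bonds have to be made and broken in `CCO[C:3]1=[CH:2][C:6](=O)[C@H:9]1C#N>>CCO/[C:3]([CH:2]=[C:6]=O)=[CH:9]\C#N`? The step drawn here, read from left to right, is an electrocyclic ring opening of a cyclobutenone to a vinylketene. Take the left side as you find it: a four-membered ring of carbon atoms with a ketone and one double bond inside the ring. Walk along it and you meet C3, C2, C6 and C9, with C9 joined back to C3. The ring double bond is C2-C3. C3 carries the ethoxy group, C2 a hydrogen, and C6 the carbonyl oxygen. C9 carries a hydrogen and the cyano group, and it is a stereocentre as drawn. Which bond is lost? C6-C9 breaks, and that opens the ring. Does any pair of atoms become newly joined? None does, and the other changes you can read off the drawing lie in bonds already there. C6-C2 rises to a double bond, C3-C9 rises to a double bond, and C2-C3 drops to a single bond. What do you have on the right? You have an open chain. C6 stands between C2 and the oxygen with a double bond to each, which makes the ketene unit. C9 has lost its stereocentre, and the drawing places the cyano group on the same side of C3-C9 as the ethoxy group. By reaction energy is meant the difference between the minima at the two ends of the path; both levels are run on one set of geometries, from B3LYP-D3(BJ)/def2-SVP; the comparison is of electronic energies in the gas phase. This step's reaction energy reads -3.3 kcal/mol at B3LYP-D3(BJ)/def2-SVP and -0.8 kcal/mol at ωB97M-V/def2-TZVP: the reaction energy shifts by +2.5 kcal/mol. In this class, with 127 steps counted, shifts run from +1.9 kcal/mol to +5.0 kcal/mol in eight cases of ten, with a median of +3.3 kcal/mol; among those counted, this step lies inside that span. On a further step of the class, its reaction energy at B3LYP-D3(BJ)/def2-SVP plus 3.3 kcal/mol stands for the one at ωB97M-V/def2-TZVP, with a margin of 1.7 kcal/mol, as far as that span reaches from the median; that margin is on the change of level alone. This step by the rule: -3.3 kcal/mol plus 3.3 kcal/mol comes to 0.0 kcal/mol; at ωB97M-V/def2-TZVP the calculation gives -0.8 kcal/mol, 0.8 kcal/mol away, inside the margin.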